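`Br[C:5]#[N+:6][O-:8].FC(F)(F)[CH:4]=[O:7]`

Five atoms, C4, O7, C5, N6 and O8, make up the ring in which the bonds change, and the reaction as drawn is `Br[C:5]#[N+:6][O-:8].FC(F)(F)[CH:4]=[O:7]>>FC(F)(F)[C@H:4]1[O:8][N:6]=[C:5](Br)[O:7]1`. As drawn, from left to right, this step is a 1,3-dipolar cycloaddition of a nitrile oxide to a carbonyl group.

On the left, C5 carries the bromine and is drawn with a triple bond to N6, which bears a formal positive charge; O8, bonded to N6, bears a formal negative charge. In the partner, C4 carries the trifluoromethyl group and a hydrogen and is doubly bonded to O7. Two bonds form, C5-O7 and O8-C4, and each joins an end of one molecule to an end of the other. O7-C4 drops to a single bond. C5-N6 is drawn as a double bond on the right. The product is a ring of five atoms with the bromine on C5 and the trifluoromethyl group on C4, and it carries no formal charges.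

How high does the path climb from the separated molecules to the saddle point between these two sides? What becomes of that figure when the geometries are held and the method of the energy is exchanged? And what becomes of it when a continuum medium surrounds the molecules?

A figure needs a convention, and here the level is ωB97M-V/def2-TZVP//B3LYP-D3(BJ)/def2-SVP in the gas phase and the energies are given in electronic energy, unless something else is named; a barrier is counted from the separated molecules. On that convention the step has a 6.3 kcal/mol barrier in electronic energy above the separated molecules at ωB97M-V/def2-TZVP//B3LYP-D3(BJ)/def2-SVP in the gas phase.

That is one number for this saddle point, and others stand beside it. The level of theory comes next. With the saddle point and the minima on both sides kept as optimised at B3LYP-D3(BJ)/def2-SVP, the barrier in electronic energy above the separated molecules in the gas phase comes to 4.6 kcal/mol at B3LYP-D3(BJ)/def2-SVP, 6.7 kcal/mol at B3LYP-D3(BJ)/def2-TZVP, 9.2 kcal/mol at M06-2X/def2-TZVP, 6.4 kcal/mol at PBE0-D3(BJ)/def2-TZVP and 6.3 kcal/mol at ωB97M-V/def2-TZVP. Each of these can be read against the level of the geometries. In the first comparison, going from B3LYP-D3(BJ)/def2-SVP to B3LYP-D3(BJ)/def2-TZVP//B3LYP-D3(BJ)/def2-SVP, in electronic energy in the gas phase, raises the barrier, counted from the separated molecules, by 2.0 kcal/mol. In the second, going from B3LYP-D3(BJ)/def2-SVP to M06-2X/def2-TZVP//B3LYP-D3(BJ)/def2-SVP, in electronic energy in the gas phase, raises the barrier, counted from the separated molecules, by 4.6 kcal/mol. In the third, going from B3LYP-D3(BJ)/def2-SVP to PBE0-D3(BJ)/def2-TZVP//B3LYP-D3(BJ)/def2-SVP, in electronic energy in the gas phase, raises the barrier, counted from the separated molecules, by 1.7 kcal/mol.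

The last variation is the surrounding medium, with two continuum models for each of two solvents. Going from the gas phase to a conductor-like polarizable continuum model of acetonitrile at B3LYP-D3(BJ)/def2-SVP, in electronic energy, raises the barrier, counted from the separated molecules, by 2.1 kcal/mol. With the second model of that solvent, going from the gas phase to the SMD (solvation model based on density) continuum model of acetonitrile at B3LYP-D3(BJ)/def2-SVP, in electronic energy, raises the barrier, counted from the separated molecules, by 1.6 kcal/mol. The other solvent comes next, and going from the gas phase to a conductor-like polarizable continuum model of toluene at B3LYP-D3(BJ)/def2-SVP, in electronic energy, raises the barrier, counted from the separated molecules, by 1.1 kcal/mol. In the last of the four cases, going from the gas phase to the SMD (solvation model based on density) continuum model of toluene at B3LYP-D3(BJ)/def2-SVP, in electronic energy, moves the barrier, counted from the separated molecules, by 1.0 kcal/mol, which counts as about the same.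

Where does the step lead once the ring has closed? The path has a reaction energy in electronic energy between the minima at the two ends of the path at B3LYP-D3(BJ)/def2-SVP in the gas phase that comes to -32.8 kcal/mol. The calculation reports a reaction energy in electronic energy between the minima at the two ends of the path at ωB97M-V/def2-TZVP//B3LYP-D3(BJ)/def2-SVP in the gas phase that comes to -42.4 kcal/mol.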